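Notes to self on a forecast and its check. What the forecaster could see: the two reactants `C[CH:9]=[CH2:1]` and `C=[C:2]=[C:6](N)[CH2:7]N`, the product `C=[C:2](/[C:6](N)=[CH:7]\N)[CH:9](C)[CH3:1]`, and the list of bonds that change. What it could not see: any length, bond order, charge or energy of the calculation.

Reading the drawings myself. C1-H7 forms and C9-C2 forms, while C7-H7 breaks. C6-C7 rises to a double bond, and C6-C2 drops to a single bond, and C9-C1 drops to a single bond. The reacting atoms C1, C9, C2, C6, C7 and H7 make a ring of six atoms at the transition state. C7 carries an amino group, C6 carries another, and C9 carries a methyl group. The product side is one molecule.

Now the forecaster's reasoning. The forecaster reasoned that the amino group on C7 would weaken the bond to the hydrogen that has to leave. It thought that the amino group on C6 and the diene appearing in the product should make the product a good deal more stable than the reactants, which should bring the barrier down. The forecaster argued that propene would be a poor partner for lack of any group that pulls electrons, and that the methyl group on C9 should get somewhat in the way of the new carbon-carbon bond. The forecaster concluded that the barrier should sit below that of two plain hydrocarbons reacting in this manner. For the geometry, it expected the hydrogen to lie roughly in the middle between its two carbons and the carbon-carbon contact to stay long. The forecaster thought the amino group on C7 should push the hydrogen transfer somewhat forward, so that the contact to C1 would be moderately short. The forecaster judged that the transition state would be neither early nor late.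

Bond orders (Wiberg, IAO basis) and IAO charges are ours, at B3LYP-D3(BJ)/def2-SVP on the geometries of the RGD1 data set. The saddle point and the energies are that set's own: electronic energies at B3LYP-D3/TZVP in the gas phase, each side as the set optimised it, each molecule on its own. The set assigned the saddle point to this reaction with a trained classifier, and it reports no path followed from it at a DFT level.

Geometry comes before the energies in these notes. For the hydrogen's new contact the optimised saddle point has a C1-H7 distance of 1.55 Å at the transition state; the forecast of 1.45 Å for C1-H7 came out 0.10 Å too short, which counts as a hit. The carbon-carbon contact comes next, with a C9-C2 distance of 2.12 Å, and here the forecast of 2.15 Å for C9-C2 came out 0.03 Å too long, which counts as a hit. The bond that gives up the hydrogen shows a C7-H7 distance of 1.26 Å and a bond order of 0.58 for C7-H7. On the two new bonds, the bond order of C9-C2 at the transition state, 0.45, is larger than that of C1-H7, 0.33. For the two bonds to H7: C7-H7 and C1-H7 are about equally far along at the transition state.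

Then the energies. The calculation finds a reaction energy that comes to -36.7 kcal/mol. For the way back there is a reverse barrier above the product that comes to 67.5 kcal/mol. The forward climb is a barrier above the separate reactants that comes to 30.8 kcal/mol; the blind forecast of 30.0 kcal/mol for the barrier came out 0.8 kcal/mol too low, which counts as a hit.

What remains is where the saddle point sits between the two sides. In shares of change, the three forming and breaking bonds have made 40% of their change in bond order on average at the transition state. The blind forecast that the transition state would be central does not hold: the saddle point is early.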